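Groups first. In the sulfine `C/[C:7](C1CC1)=[S+:6]\[O-:9]`, C7 carries a methyl group and a cyclopropyl ring, and its double bond runs to S6, which holds the positive formal charge. O9 is bonded to S6 and holds the negative formal charge. In the alkyne `C[C:2]#[C:8]Br`, the triple bond joins C2 and C8: C2 carries a methyl group and C8 a bromine atom. The whole reaction: `C/[C:7](C1CC1)=[S+:6]\[O-:9].C[C:2]#[C:8]Br>>C[C@:7]1(C2CC2)[S:6][O:9][C:2](C)=[C:8]1Br`. As drawn, from left to right, this step is a 1,3-dipolar cycloaddition of a sulfine (a thiocarbonyl oxide) to an alkyne.

On the sulfine the atoms that take up new bonds are C7 and O9, with S6 between them; on the alkyne they are C8 and C2. C7-C8 forms, which joins the carbon bearing the methyl group and the cyclopropyl ring to the carbon bearing bromine. O9-C2 forms, which joins the oxygen to the carbon bearing the alkyne's methyl group. C7-S6 drops to a single bond, and C8-C2 drops to a double bond. At the saddle point the reacting atoms C7, S6, O9, C2 and C8 form a ring of five atoms.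

What is new in the product is a ring in which sulfur and oxygen are bonded to each other, with C2 and C8 joined by its double bond. C7 now bears four different groups: the methyl group, the cyclopropyl ring, S6 and C8, and the drawing gives it one definite configuration. S6 and O9 bear no formal charge any more; S6 has C7 and O9 as its neighbours, and O9 has S6 and C2. C2 keeps its methyl group and C8 its bromine atom, and the cyclopropyl ring is drawn intact.

Electronic energies in the gas phase, barriers from the separated molecules; both levels on geometries from B3LYP-D3(BJ)/def2-SVP. Between M06-2X/def2-TZVP and ωB97M-V/def2-TZVP this step's barrier moves by -1.0 kcal/mol: from 22.9 kcal/mol to 21.9 kcal/mol. The 511 steps of its class computed alike show -0.5 kcal/mol in the median for that change, eight of ten between -1.1 kcal/mol and +0.2 kcal/mol: this step lies inside that span. The class's median move, -0.5 kcal/mol, is small: what counts on a next step of this class computed alike is the allowance: the barrier at M06-2X/def2-TZVP with the median added came within 0.7 kcal/mol of the barrier at ωB97M-V/def2-TZVP in eight of ten or more of these steps. Tried on this step: 22.4 kcal/mol expected, 21.9 kcal/mol found at ωB97M-V/def2-TZVP: off by 0.5 kcal/mol, inside the allowance.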